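Here is the problem as it is set. The reaction is `[H]/N=[C:2](\N)[NH:7][CH2:6][NH2:8]>>[NH:7]=[CH2:6].N=[C:2](N)[NH2:8]`, in which one molecule gives two. How high is the barrier, and how long are C2-N8, N7-C2 and C6-N8 at the transition state? On the convention: what follows is electronic energy at B3LYP-D3/TZVP in the gas phase wherever nothing else is named, with each barrier counted from the reactant as the data set optimised it on its own. The energies are the RGD1 data set's own, at B3LYP-D3/TZVP; the set assigned the saddle point to this reaction with a trained classifier and reports no path followed from it at a DFT level; bond orders and charges are ours, at B3LYP-D3(BJ)/def2-SVP on the data set's geometries.

Begin with the drawn structures. In the reactant `[H]/N=[C:2](\N)[NH:7][CH2:6][NH2:8]`, the carbon C2 carries an imine nitrogen, an amino group and N7. N7 is bonded to the methylene carbon C6, and C6 holds the amino nitrogen N8. In the products, C2 holds N8 in `N=[C:2](N)[NH2:8]`, and what remains is the small imine `[CH2:6]=[NH:7]`. So three bonds have to be dealt with. C2-N8 forms. N7-C2 breaks. C6-N8 breaks. C6-N7, single in the reactant, rises to a double bond in the product. The four atoms C2, N7, C6 and N8 make up a ring of four at the saddle point, and no hydrogen has to change its place.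

What would one say without a computer? The forecaster reasoned that C2 already takes donation from its nitrogens and should resist a further nucleophile. It thought that a four-membered ring would give poor overlap between the lone pair on N8 and C2. The forecaster argued that N7 should be a good leaving nitrogen once its lone pair feeds the growing double bond to C6, and that no separation of charge would be needed. From this balance the forecaster expected a barrier that would be high without being extreme. On the geometry, the forecaster expected both breaking bonds to be stretched. It reasoned that C6-N8 should have to lengthen so that N8 could reach C2. It thought that N7-C2 would be held shorter than C6-N8 by conjugation with the remaining nitrogens on C2.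

Now the height of the saddle point. The calculation gives a 62.7 kcal/mol barrier in electronic energy at B3LYP-D3/TZVP in the gas phase (above the reactant as the data set optimised it on its own). On that number, the blind forecast of 42.0 kcal/mol for the barrier in electronic energy at B3LYP-D3/TZVP in the gas phase (above the reactant as the data set optimised it on its own) came out 20.7 kcal/mol too low. For the two sides of the equation the calculation gives a reaction energy of 15.9 kcal/mol in electronic energy at B3LYP-D3/TZVP in the gas phase (between the molecules of the two sides, each as the data set optimised it on its own). For the back reaction, imine plus guanidine, it gives a reverse barrier of 46.8 kcal/mol in electronic energy at B3LYP-D3/TZVP in the gas phase (above the separate products, each as the data set optimised it on its own).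

Next the shape of the four-membered ring. The calculated saddle point has lengths of 1.56 Å for C2-N8 and 2.00 Å for N7-C2 and 1.57 Å for C6-N8 at the transition state. For the bond from C2 to the leaving nitrogen, the forecast of 1.86 Å for N7-C2 came out 0.14 Å too short, which counts as a hit. For the bond that releases N8 from the methylene carbon, the forecast of 1.97 Å for C6-N8 came out 0.40 Å too long. Setting the two breaking bonds side by side, N7-C2 at the transition state, 2.00 Å, is longer than C6-N8, 1.57 Å. The forecaster's guess that N7-C2 would be shorter than C6-N8 did not hold.

How far has each bond changed at this geometry? A word on the measures used: charges are IAO charges and bond orders are Wiberg bond orders in the IAO basis, at B3LYP-D3(BJ)/def2-SVP on the data set's geometries. On the forming bond, C2-N8 has made 70% of its change in bond order at the transition state. On the two breaking bonds, N7-C2 has made 66% of its change in bond order, and C6-N8 has made 24% of its change in bond order. Between the two breaking bonds, N7-C2 is further along than C6-N8 at the transition state. The bond that becomes the double bond of the imine appears as C6-N7 with a bond order of 1.16 at the transition state. The charges put -0.65 e on N7 and 0.37 e on C2. As an overall measure of how evenly the bonds share the change, the calculation gives a synchronicity of 0.73 at the transition state.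

In short: a barrier of 62.7 kcal/mol in electronic energy at B3LYP-D3/TZVP in the gas phase (above the reactant as the data set optimised it on its own); C2-N8 at 1.56 Å and N7-C2 at 2.00 Å and C6-N8 at 1.57 Å at the transition state.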